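`C[C-:9]([CH:2]=[CH2:8])[N+:6](C)=[CH2:4]>>C[C:9]1=[CH:2][CH2:8][CH2:4][N:6]1C`

`C[Si](C)(C)[C-:9]([CH:2]=[CH2:8])[N+:6](C)=[CH2:4]>>C[Si](C)(C)[C:9]1=[CH:2][CH2:8][CH2:4][N:6]1C`

The pair shown is made of two reactions of a single class: from left to right as drawn, a 1,5-electrocyclisation of a C-vinyl azomethine ylide each time.

One group separates these two drawings: the methyl member has a methyl group on C9, and the trimethylsilyl member has a trimethylsilyl group on that atom. Reading the left-hand side as a synthetic chemist, I see an open chain in each member, with a formal minus charge on C9 and a formal plus charge on N6. C9 is bonded to N6 and also bears a vinyl group made up of C2 and C8. N6 bears its own methyl group and is double-bonded to the methylene carbon C4.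

The right-hand side of each reaction is a neutral five-membered ring with one nitrogen in it. Its ring atoms are C9, C2, C8, C4 and N6.

The bond changes are the same in both members. C4-C8 is the new bond. N6-C4 drops to a single bond, and C2-C8 drops to a single bond. C9-C2 rises to a double bond. No pair of bonded atoms comes apart, and both formal charges are gone.

The changed group sits directly on C9 on both sides, so it is on an atom whose bonds change. C2 and N6 stand between C9 and the two ends of the new bond.

The level B3LYP-D3(BJ)/def2-SVP and the gas phase are common to the four reaction energies; neither kind of energy has structures of its own: structures and harmonic frequencies are those of B3LYP-D3(BJ)/def2-SVP; reaction energies are ranked with their signs, the more negative being the lower, and not ranked at 1.0 kcal/mol or less apart; for both members the reaction energy is taken between the reactant and the product, each at its lowest located minimum, right-hand side less left-hand side; each free energy is that of ideal gases at 1 atm and 298.15 K.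

In electronic energy, -38.2 kcal/mol is computed as the reaction energy of the methyl member, -41.0 kcal/mol as that of the trimethylsilyl member; the trimethylsilyl member's reaction energy is the lower of the two, by 2.8 kcal/mol.

The methyl member's reaction energy in free energy amounts to -35.3 kcal/mol, the trimethylsilyl member's to -39.1 kcal/mol; the two differ by 3.8 kcal/mol, with the trimethylsilyl member the lower.

Subtracting the methyl member's reaction energy from the trimethylsilyl member's gives the energy of a formal exchange: the trimethylsilyl member's reaction forwards, the methyl member's backwards.

From electronic energy to free energy, +2.9 kcal/mol is the shift of the methyl member's reaction energy and +1.9 kcal/mol that of the trimethylsilyl member's; that takes the difference from -2.8 kcal/mol to -3.8 kcal/mol: a change of 1.0 kcal/mol.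

In this class, where 122 pairs of 78 reactions are counted, a reaction energy shifts by 2.7 kcal/mol in the median, a difference by 0.3 kcal/mol (sizes only); eight in ten differences change by 0.9 kcal/mol at most; for the 107 pairs that can be ranked in electronic energy, the ranking in free energy is the same in 100, reversed in none and too close to call in 7; this pair was itself counted.

For one more pair from the class, take the difference as it stands in electronic energy and use that value in free energy: eight pairs out of ten stay within 0.9 kcal/mol; in 100 of the 107 ranked pairs the lower member stays the same; for a single reaction energy the median shift is 2.7 kcal/mol, two times the difference's 0.3 kcal/mol or more; the 0.9 kcal/mol reflects how the differences scatter, not how accurate the harmonic treatment is.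

Held against that rule, this pair's difference changes by 1.0 kcal/mol, outside the rule's 0.9 kcal/mol; the ranking is the same both times: the trimethylsilyl member lies lower in electronic energy and in free energy.

How often such an estimate holds was counted on some computed cases of the class; for further cases it may hold less often.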